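I look at the drawing and ask what sits on the reacting atoms. I write the reaction out: `CC(C)(C)O/[C:10]([CH:3]=[CH2:7])=[CH:1]/[CH:11]=[CH:5]\[CH3:2]>>CC(C)(C)O[C:10](=[CH:3]/[CH3:7])/[CH:1]=[CH:11]\[CH:5]=[CH2:2]`. H2 starts on C2 and ends on C7, the two ends of the chain C7, C3, C10, C1, C11, C5, C2. H2-C2 breaks. H2-C7 forms. Only hydrogen sits on C2 and C7, and only hydrogen on their neighbours C5 and C3. The one group off the chain stands on C10: a tert-butoxy group, joined through oxygen. The other member is `[CH2:7]=[CH:3]/[C:10](C)=[CH:1]\[CH:11]=[CH:5]/[CH3:2]`, with a methyl group on C10 and the rest unchanged. I count from C10. It is two bonds from C7 and four from C2. It holds neither bond to H2, but C10-C3 rises to a double bond and C1-C10 drops to a single bond, while along the rest of the chain C3-C7 and C5-C11 drop to single bonds and C1-C11 and C2-C5 rise to double bonds. The change therefore sits inside the shifting chain.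

Now the forecast made from these structures alone. The forecaster pictured a delocalised seven-carbon framework at the transition state. It reasoned that C10 would carry appreciable density there. A group giving a lone pair into such a position should stabilise the transition state. The forecaster judged tert-butoxy a strong donor through oxygen and methyl a weak one. It expected some penalty from the size of the tert-butyl group and from conjugation already present in the reactant. It concluded that donation would outweigh both. The forecaster expected the tert-butoxy member to have the lower barrier and guessed a size for the gap.

Barriers are counted from the reactant at its lowest located minimum; unless something else is named they are given in electronic energy, in the gas phase, at ωB97M-V/def2-TZVP//B3LYP-D3(BJ)/def2-SVP. On the direction, the blind forecast that the tert-butoxy member would have the lower barrier holds: the barrier in electronic energy above the reactant at its lowest located minimum at ωB97M-V/def2-TZVP//B3LYP-D3(BJ)/def2-SVP in the gas phase for the tert-butoxy member, 28.4 kcal/mol, is lower than that for the methyl member, 30.2 kcal/mol. The blind forecast of 2.0 kcal/mol for the gap by which the tert-butoxy member would lie below the other, both barriers taken in electronic energy above the reactant at its lowest located minimum at ωB97M-V/def2-TZVP//B3LYP-D3(BJ)/def2-SVP in the gas phase, came out 0.2 kcal/mol too large, which counts as a hit. In the calculation, the barrier in electronic energy above the reactant at its lowest located minimum at ωB97M-V/def2-TZVP//B3LYP-D3(BJ)/def2-SVP in the gas phase of the methyl member lies 1.8 kcal/mol above that of the tert-butoxy member.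

I turn to the transition states. The group stands two bonds from C7. The bond to ask about next is H2-C7, then H2-C2. By bond order is meant the Wiberg bond order in the IAO basis, by charge the IAO charge, at B3LYP-D3(BJ)/def2-SVP. I begin with the tert-butoxy member and put its two bonds to H2 side by side. H2-C7 at the transition state of the tert-butoxy member, 1.38 Å, and H2-C2, 1.37 Å, are about the same. H2-C2 and H2-C7 are about equally far along at the transition state of the tert-butoxy member. Now I do the same for the methyl member. H2-C7 at the transition state of the methyl member, 1.38 Å, and H2-C2, 1.36 Å, are about the same. H2-C2 and H2-C7 are about equally far along at the transition state of the methyl member. Placing the saddle point on the path, the transition state is central in both members. Setting member against member, the two members are about the same in the H2-C7 distance, the H2-C2 distance, the charge on H2, the charge on C2 and the charge on C7, all at the transition state.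

Where does the step end? I go to the two sides of the reaction. The reaction energy in electronic energy between the separate, relaxed molecules of the two sides at ωB97M-V/def2-TZVP//B3LYP-D3(BJ)/def2-SVP in the gas phase for the tert-butoxy member, 1.0 kcal/mol, is lower than that for the methyl member, 3.4 kcal/mol. One pair of barriers remains. The barrier in electronic energy above the reactant at its lowest located minimum at B3LYP-D3(BJ)/def2-SVP in the gas phase for the tert-butoxy member, 22.9 kcal/mol, is lower than that for the methyl member, 24.3 kcal/mol.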